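`C=N[C:4](=[O:2])[CH:8](O)[CH:1]=C`

Bonds to track: C4-C1, C8-O2, C8-C1 and C4-O2, all in this reaction: `C=N[C:4](=[O:2])[CH:8](O)[CH:1]=C>>C=N[C:4]1([CH:1]=C)[O:2][CH:8]1O`.

What changes in this step is this: a carbon-carbon bond forms, a carbon-oxygen bond forms, a carbon-carbon bond breaks and a carbon-oxygen double bond becomes a single bond; the class of this step holds steps that start from one molecule, taken from two public data sets and computed anew, that share one pattern of such changes with it. For the class it counts which bonds change and which of them share an atom, nothing else in the molecule; no member has more than 10 non-hydrogen atoms.

The reactant is an open chain. C4 is a carbonyl carbon: it carries O2 as its double-bonded oxygen, a nitrogen that is double-bonded on to a terminal methylene, and C8. C8 is a saturated carbon bearing a hydroxyl group, one hydrogen and C1. C1 is the inner carbon of a vinyl group, with one hydrogen and a double bond to a terminal methylene.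

C8-C1 breaks, which takes the vinyl group off C8. C4-C1 forms, and that puts the vinyl group on C4. C8-O2 forms, and C4-O2 drops to a single bond. The reacting atoms C1, C4, O2 and C8 make a ring of four atoms at the saddle point.

The product has a new three-membered ring of C4, O2 and C8, an epoxide. In it C4 bears the vinyl group and the imine nitrogen, and C8 bears the hydroxyl group and its hydrogen.

Counted from the minimum at the reactant end of the path: electronic energies, gas phase, geometries from B3LYP-D3(BJ)/def2-SVP throughout. From M06-2X/def2-TZVP to ωB97M-V/def2-TZVP this step's barrier goes from 71.3 kcal/mol to 70.9 kcal/mol: by -0.4 kcal/mol. Eight of ten of the 119 steps of its class computed alike show a move between -1.3 kcal/mol and +2.0 kcal/mol, with a median of +0.6 kcal/mol: this step lies inside that span. The class moves by +0.6 kcal/mol in the median, by less than its allowance; on a single step the median may help or not; the barrier at ωB97M-V/def2-TZVP of a next step computed alike is estimated by its barrier at M06-2X/def2-TZVP with the class's median added, give or take 1.9 kcal/mol: eight of ten or more of the counted steps lay inside. This step's own barriers, 71.3 kcal/mol at M06-2X/def2-TZVP and 70.9 kcal/mol at ωB97M-V/def2-TZVP, differ by 0.4 kcal/mol; the class's median added gives a sum of 71.9 kcal/mol, 1.0 kcal/mol away: within the allowance; on this step the median added makes the miss larger, not smaller. This step is itself among the 119 steps counted.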